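On the left of `CC(=O)N(C)[C:5]1=[CH:4][C@@H:7]2CC[C@H:6]1[C:1]2=[O:8]>>CC(=O)N(C)[C:5]1=[CH:6]CC[CH:7]=[CH:4]1.[C-:1]#[O+:8]`, a ketone carbon, C1, double-bonded to O8, stands between the two ring carbons C6 and C7. As drawn, from left to right, this step is a cheletropic loss of carbon monoxide from a cyclic ketone to a diene. The ketone `CC(=O)N(C)[C:5]1=[CH:4][C@@H:7]2CC[C@H:6]1[C:1]2=[O:8]` is bicyclic: a six-membered carbon ring is spanned by a one-carbon carbonyl bridge. C6 and C7 each bear one hydrogen and one methylene group, and the two methylene groups are bonded to each other. C6 is also bonded to C5, and C7 to C4. C5 and C4 share the one carbon-carbon double bond of the ketone. C4 bears one hydrogen; C5 bears the amide nitrogen, which carries a methyl group and an acetyl group. The right side holds two molecules, the diene `CC(=O)N(C)[C:5]1=[CH:6]CC[CH:7]=[CH:4]1` and carbon monoxide `[C-:1]#[O+:8]`. The diene has a six-membered carbon ring with two carbon-carbon double bonds. C7-C1 breaks and C6-C1 breaks, and C1 and O8 leave the ring as one molecule. No pair of atoms is bonded on the right that was unbonded on the left. C5-C6 rises to a double bond, C7-C4 rises to a double bond, and C4-C5 drops to a single bond. C1-O8, a double bond in the ketone, is drawn as a triple bond in carbon monoxide, with a formal negative charge on C1 and a formal positive charge on O8. By reaction energy is meant the difference between the separate, relaxed molecules of the two sides; one set of geometries, optimised at B3LYP-D3(BJ)/def2-SVP, serves both levels; all energies are electronic energies in the gas phase. This step's reaction energy reads 10.4 kcal/mol at B3LYP-D3(BJ)/def2-SVP and 4.1 kcal/mol at B3LYP-D3(BJ)/def2-TZVP; that is a shift of -6.3 kcal/mol. Among the 454 steps counted for this class, the same change of level shifts the reaction energy by -6.3 kcal/mol in the median, by -6.9 kcal/mol to -5.6 kcal/mol in eight of ten; this step, one of those counted, lies inside that span. For a further step of this class, take 6.3 kcal/mol off its reaction energy at B3LYP-D3(BJ)/def2-SVP to estimate the one at B3LYP-D3(BJ)/def2-TZVP; the margin is 0.7 kcal/mol (how far the span above reaches from its median); the margin tells how well the one level can stand in for the other in this class, not how accurate either is. Worked on this step, 10.4 kcal/mol less 6.3 kcal/mol makes 4.1 kcal/mol: the value at B3LYP-D3(BJ)/def2-TZVP, to the tenth.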